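In `c1ccc([C:5]2=[CH:7]C[CH:9]=[CH:2]2)cc1.FC[CH:3]=[O:8]>>FC[C@@H:3]1[C@@H:7]2C[C@@H:9]([CH:2]=[C:5]2c2ccccc2)[O:8]1` two new bonds have to be made, C7-C3 and C9-O8. C7-C5, C2-C9 and C3-O8 each drop to a single bond, and C5-C2 rises to a double bond. The five-membered carbon ring of `[CH:9]1=[CH:2][C:5](c2ccccc2)=[CH:7]C1` carries the phenyl group on C5, and a methylene carbon joins its two ends, C7 and C9. The partner `[O:8]=[CH:3]CF` is an aldehyde whose carbon, C3, bears the fluoromethyl group. C7 takes up C3, and C9 takes up O8. As drawn, from left to right, this step is a hetero-Diels-Alder reaction of a diene with a heterodienophile.

Which structures do all the energies below refer to? The saddle point and the minima on both sides were optimised at B3LYP-D3(BJ)/def2-SVP in gas phase, and every other level named here is a single point on those geometries. At that saddle point the reacting atoms form a ring of six atoms, and its shape is exo.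

How high is the barrier at the level of the geometries, and what does the step release? Here the level is B3LYP-D3(BJ)/def2-SVP in the gas phase, energies are told in electronic energy and a barrier is measured from the separated molecules, save where something else is named. The step has a barrier of 9.7 kcal/mol at B3LYP-D3(BJ)/def2-SVP in the gas phase, in electronic energy, above the separated molecules. Its two sides are separated by a reaction energy of -15.1 kcal/mol at B3LYP-D3(BJ)/def2-SVP in the gas phase, in electronic energy, between the separate, relaxed molecules of the two sides.

Now the single points, one level after another. What comes out for the barrier at the first of them? This single point gives a barrier of 17.5 kcal/mol at B3LYP/def2-SVP//B3LYP-D3(BJ)/def2-SVP in the gas phase, in electronic energy, above the separated molecules. For the two sides it gives a reaction energy of -8.2 kcal/mol at B3LYP/def2-SVP//B3LYP-D3(BJ)/def2-SVP in the gas phase, in electronic energy, between the separate, relaxed molecules of the two sides. In electronic energy in the gas phase, the change from B3LYP-D3(BJ)/def2-SVP to B3LYP/def2-SVP//B3LYP-D3(BJ)/def2-SVP raises the barrier, counted from the separated molecules, by 7.8 kcal/mol.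

The next question goes to another functional and another basis set at once. What does M06-2X/6-311+G(d,p) make of this saddle point? Here the step comes out with a barrier of 14.1 kcal/mol at M06-2X/6-311+G(d,p)//B3LYP-D3(BJ)/def2-SVP in the gas phase, in electronic energy, above the separated molecules. The two sides stand apart by a reaction energy of -16.9 kcal/mol at M06-2X/6-311+G(d,p)//B3LYP-D3(BJ)/def2-SVP in the gas phase, in electronic energy, between the separate, relaxed molecules of the two sides. In electronic energy in the gas phase, the change from B3LYP-D3(BJ)/def2-SVP to M06-2X/6-311+G(d,p)//B3LYP-D3(BJ)/def2-SVP raises the barrier, counted from the separated molecules, by 4.4 kcal/mol.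

And with a further functional on the basis set of the geometry's own level? That is PBE0-D3(BJ)/def2-SVP, which yields a barrier of 7.1 kcal/mol at PBE0-D3(BJ)/def2-SVP//B3LYP-D3(BJ)/def2-SVP in the gas phase, in electronic energy, above the separated molecules. The reaction comes with a reaction energy of -23.4 kcal/mol at PBE0-D3(BJ)/def2-SVP//B3LYP-D3(BJ)/def2-SVP in the gas phase, in electronic energy, between the separate, relaxed molecules of the two sides. In electronic energy in the gas phase, the change from B3LYP-D3(BJ)/def2-SVP to PBE0-D3(BJ)/def2-SVP//B3LYP-D3(BJ)/def2-SVP lowers the barrier, counted from the separated molecules, by 2.6 kcal/mol.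

One question remains open: what happens when this last functional is kept and the basis set alone is exchanged? The level in question is PBE0-D3(BJ)/def2-TZVP. The saddle point then stands at a barrier of 10.6 kcal/mol at PBE0-D3(BJ)/def2-TZVP//B3LYP-D3(BJ)/def2-SVP in the gas phase, in electronic energy, above the separated molecules. The step carries a reaction energy of -18.4 kcal/mol at PBE0-D3(BJ)/def2-TZVP//B3LYP-D3(BJ)/def2-SVP in the gas phase, in electronic energy, between the separate, relaxed molecules of the two sides. In electronic energy in the gas phase, the change from B3LYP-D3(BJ)/def2-SVP to PBE0-D3(BJ)/def2-TZVP//B3LYP-D3(BJ)/def2-SVP moves the barrier, counted from the separated molecules, by 0.9 kcal/mol: the two values count as about the same.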